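How far along its path does the saddle point of this step lie, and how does that position stand among the steps of its own class?

The answer starts from the groups that can be read off the drawn reaction, `Fc1ccccc1C[C:4]#[CH:6].C[BH:9]C>>C[B:9](C)[C:4](Cc1ccccc1F)=[CH2:6]`. Two molecules stand on the left. The alkyne `[CH:6]#[C:4]Cc1ccccc1F` has a carbon-carbon triple bond between C4 and C6. C6 is the terminal carbon and bears one hydrogen and no other group. C4 is the internal carbon and bears a methylene group, which links it to a benzene ring. That ring carries a fluorine on the carbon next to the one holding the methylene group, so the fluorine stands on the ring and on neither alkyne carbon. The borane `C[BH:9]C` is dimethylborane: B9 bears two methyl groups and H9.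

The step drawn here, read from left to right, is a hydroboration of an alkyne by a free monomeric borane, boron and hydrogen adding to one side over four centres.

Three bonds form or break as drawn: C4-B9 forms, C6-H9 forms, and B9-H9 breaks. The two alkyne carbons stay bonded to each other, and C4-C6 is drawn triple in the alkyne and double in the product `[CH2:6]=[C:4](Cc1ccccc1F)[B:9](C)C`. The labels give the direction of the addition. Boron goes to C4, the carbon with the methylene group, and H9 goes to C6, the terminal carbon. In the product, C4 bears three groups: the dimethylboryl group through B9, the methylene group with its fluorinated ring, and C6 through the double bond. C6 now bears two hydrogens, its own and the former H9, and so forms a methylene end of the alkene. B9 keeps its two methyl groups and exchanges H9 for C4, which leaves it with three substituents as drawn. No atom on either side carries a formal charge. The methylene group, the ring, the fluorine and the methyl groups keep all their bonds as drawn, and the change is confined to C4, C6, B9 and H9. The question therefore concerns C4-B9, C6-H9 and B9-H9: what share of the change in each of these bonds has taken place at the saddle point.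

A bond's progress is the share made of its change in Wiberg bond order from end to end of the path; the energies, electronic, in the gas phase, at B3LYP-D3(BJ)/def2-SVP, count from the complex of the two partners. 5.1 kcal/mol is the barrier, -48.3 kcal/mol the reaction energy. The saddle point has C4-B9 at 1.78 Å (bond order 0.53), C6-H9 at 1.83 Å (bond order 0.13) and B9-H9 at 1.25 Å (bond order 0.75). There the three forming and breaking bonds have come 28% of their way on the mean; in its class, 92 steps computed alike, the median is 28% and eight of ten lie between 21% and 34%: this step lies inside that span. Halved at the median of their reaction energies, -48.9 kcal/mol, these steps show a median of 26% at the saddle points of the more downhill half and of 29% in the other half: 3 points apart, the more downhill half the less far along, but step by step the tie is weak (a correlation of +0.27 between reaction energy and progress; under +0.50): in this class the two halves do not part clearly; this step is of the less downhill half. Three classes computed alike, in the order of their median reaction energies, each with that median and with the median of how far the bonds have come at its saddle points: this step's own class, 92 steps: -48.9 kcal/mol, 28%; 72 steps of the kind a 1,3-dipolar cycloaddition of a nitrile oxide to a carbonyl group: -27.9 kcal/mol, 30%; 36 steps of the kind a [2+2] cycloreversion of a beta-lactam to an alkene and an isocyanate: +13.8 kcal/mol, 66%. A next step of this step's class has 7 points to allow for around the class's median: eight of ten or more of its steps keep within that.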